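Question: for the step `C=[C:4](/[N:8]=C(\C)N)[C:9](=C)C>>C=[C-:4][N:8](C(C)=[NH2+])[C:9](=C)C`, which bonds change, what does the saddle point look like, and what does the step cost?

Two bonds are involved: C9-N8 forms and C4-C9 breaks. In the reactant `C=[C:9](C)[C:4](=C)/[N:8]=C(\C)N`, C4 is a vinylic carbon that carries a terminal methylene group, the imine-type nitrogen N8 and the isopropenyl carbon C9. N8 in turn is doubly bonded to the amidine carbon, which holds a methyl and an amino group. C9 bears its own methylene and a methyl group. In the product `C=[C-:4][N:8]([C:9](=C)C)C(C)=[NH2+]`, the isopropenyl group stands on N8, C4 is drawn as a carbanion with only two neighbours, and the positive formal charge is drawn on the terminal nitrogen of the amidine unit. C9 thus changes its partner between two atoms that are themselves bonded to each other, so C4, N8 and C9 make up a ring of three atoms at the transition state.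

How close is C9 to each of its two partners at the saddle point? The calculation gives lengths of 1.53 Å for C9-N8 and 1.72 Å for C4-C9 at the transition state.

How far has each bond changed there? For what comes next, bond orders are Wiberg bond orders in the IAO basis and charges are IAO charges, at B3LYP-D3(BJ)/def2-SVP on the data set's geometries. The calculation finds C9-N8 with a bond order of 0.76 at the transition state and C4-C9 with a bond order of 0.61. On how far each has come: C9-N8 has made 79% of its change in bond order, and C4-C9 has made 37% of its change in bond order. At the transition state, C9-N8 is further along than C4-C9. The unevenness of the two changes is expressed by a synchronicity of 0.64 at the transition state. On the average of the two, the two forming and breaking bonds have made 58% of their change in bond order on average at the transition state, and this is a central transition state.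

The product is drawn with separated formal charges. How is the charge spread over the three ring atoms at the saddle point? The calculation puts -0.04 e on C4 at the transition state, 0.15 e on C9 and -0.11 e on N8.

What remains is the cost. On the convention: energies are given in electronic energy at B3LYP-D3/TZVP in the gas phase, unless something else is named, and a barrier is counted from the reactant as the data set optimised it on its own. The RGD1 data set gives the energies, at B3LYP-D3/TZVP; ours, on the set's geometries, are the bond orders and charges, at B3LYP-D3(BJ)/def2-SVP; the set assigned the saddle point to this reaction with a trained classifier, and it reports no path followed from it at a DFT level. How high is the saddle point? The calculation gives a barrier of 86.5 kcal/mol in electronic energy at B3LYP-D3/TZVP in the gas phase (above the reactant as the data set optimised it on its own). How do the two sides compare? The calculation gives a 50.4 kcal/mol reaction energy in electronic energy at B3LYP-D3/TZVP in the gas phase (between the molecules of the two sides, each as the data set optimised it on its own). For the way back, the calculation gives a 36.1 kcal/mol reverse barrier in electronic energy at B3LYP-D3/TZVP in the gas phase (above the product as the data set optimised it on its own).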